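Put yourself where the forecaster stood. It could see the two structures, the bonds that change, the level and the medium; it could see no number from the calculation. Here is the step as it was drawn: `C[C:1](C)=[S+:6][O-:8].C[C:2]#[C:4]c1cccc([N+](=O)[O-])c1>>C[C:1]1(C)[S:6][O:8][C:2](C)=[C:4]1c1cccc([N+](=O)[O-])c1`. As drawn, from left to right, this step is a 1,3-dipolar cycloaddition of a sulfine (a thiocarbonyl oxide) to an alkyne. Partner A is `C[C:1](C)=[S+:6][O-:8]`, which bears C1, S6 and O8, and partner B is `C[C:2]#[C:4]c1cccc([N+](=O)[O-])c1`, which bears C2 and C4.

What can you read off the drawing yourself? C1 carries two methyl groups and is double-bonded to S6, which carries O8. C2 carries a methyl group, C4 carries a benzene ring with a nitro group, and these two carbons are joined by a triple bond. Two bonds form, C1-C4 and O8-C2, and a five-membered ring closes through C1, S6, O8, C2 and C4. On the right of the arrow, C1-S6 is drawn as a single bond and C4-C2 as a double bond.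

What would somebody make of this with no computer at hand? The forecaster reasoned that the ends of the sulfine would supply the electronic push. It reasoned that the nitrophenyl group would leave the alkyne mildly electron-poor. The forecaster thought that a nucleophilic end should approach C2, so that developing negative character would sit on C4 beside the ring. It concluded that O8-C2 should be the tighter contact at the transition state. It reasoned that the two methyl groups on C1 and the ring on C4 would resist the C1-C4 contact.

And the barrier? The forecaster argued that an alkyne should be a poorer partner than an alkene, since its linear triple bond would have to bend. The methyl groups on C1 should add a further cost, while the polarization of the sulfine and the nitro group should keep the barrier from climbing higher. It pictured the transition state as central overall.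

Now turn to the calculation, and begin with the two contacts. The optimised saddle point has C1-C4 at 2.40 Å at the transition state. The forecast of 2.35 Å for C1-C4 is 0.05 Å shorter than the calculated value and counts as a hit. The same structure has O8-C2 at 1.96 Å. For the contact at oxygen, the forecast of 2.02 Å for O8-C2 is 0.06 Å longer than the calculated value and counts as a hit. For scale, the path ends with C1-C4 at 1.53 Å at the product end of the path and O8-C2 at 1.36 Å.

How far have the bonds come by that point? For this question, take one convention: by bond order is meant the Wiberg bond order in the IAO basis, by charge the IAO charge, at B3LYP-D3(BJ)/def2-SVP. At the saddle point you find C1-C4 with a bond order of 0.27 at the transition state and O8-C2 with a bond order of 0.38. Beside them stand C1-S6 with a bond order of 1.32, C4-C2 with a bond order of 2.32 and S6-O8 with a bond order of 1.10. C1-C4 stands at 27% of its change in bond order, and O8-C2 stands at 36% of its change in bond order. On average the two forming bonds stand at 31% of their change in bond order, with a synchronicity of 0.87 at the transition state.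

So what does the saddle point look like overall? The blind forecast that the transition state would be central does not hold: the transition state is early. Along the path the bonds change in one stage.

Which orbitals face each other across the two partners? The gap from the HOMO of partner A to the LUMO of partner B at B3LYP-D3(BJ)/def2-SVP, 3.8 eV, is smaller than the gap from the HOMO of partner B to the LUMO of partner A at B3LYP-D3(BJ)/def2-SVP, 5.1 eV. Does charge cross between them? In the calculation, partner A has given up 0.03 e of charge at the transition state, and partner B has taken up 0.03 e of charge at the transition state.

That brings you to the energies. Before any of them, fix the convention: barriers are counted from the complex of the two partners; unless something else is named they are given in electronic energy, in the gas phase, at ωB97M-V/def2-TZVP//B3LYP-D3(BJ)/def2-SVP. What does it cost to bring each partner into shape? The electronic distortion energy of partner A at B3LYP-D3(BJ)/def2-SVP in the gas phase, 14.5 kcal/mol, and that of partner B, 13.7 kcal/mol, are about the same.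

What lies between the two ends of the path? The step comes with a reaction energy in electronic energy between the minima at the two ends of the path at ωB97M-V/def2-TZVP//B3LYP-D3(BJ)/def2-SVP in the gas phase that comes to -39.2 kcal/mol.

How high, then, is the barrier from the complex? On the geometries optimised at B3LYP-D3(BJ)/def2-SVP, the saddle point's and those of the minima on both sides, the barrier in electronic energy above the complex of the two partners in the gas phase comes to 23.9 kcal/mol at B3LYP-D3(BJ)/def2-SVP, 24.7 kcal/mol at B3LYP/6-31G(d), 22.7 kcal/mol at B3LYP-D3(BJ)/6-31G(d), 24.3 kcal/mol at M06-2X/6-31G(d) and 30.1 kcal/mol at ωB97M-V/def2-TZVP. The blind forecast of 23.0 kcal/mol for the barrier in electronic energy above the complex of the two partners at ωB97M-V/def2-TZVP//B3LYP-D3(BJ)/def2-SVP in the gas phase lies 7.1 kcal/mol under the calculated value.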